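Let us stand at the board and read the structures as drawn. On the left we have the nitrone `CC/[CH:6]=[N+:4](/C)[O-:8]`. C6 carries an ethyl group and one hydrogen, and it is double-bonded to N4. N4 carries a methyl group and is also bonded to O8, and O8 has no other neighbour. Beside it we write the alkene `C/[CH:3]=[CH:7]/OC(F)(F)F`. C3 carries a methyl group and one hydrogen. C7 carries one hydrogen and the trifluoromethoxy group, attached through that group's oxygen, and a double bond joins C3 to C7. On the right we have `CC[C@H:6]1[N:4](C)[O:8][C@@H:7](OC(F)(F)F)[C@@H:3]1C`. Here we can walk round a five-membered ring: C6, N4, O8, C7, C3, and back to C6. The ethyl group, both methyl groups and the trifluoromethoxy group all stay on the atoms that carried them on the left.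

The step drawn here, read from left to right, is a 1,3-dipolar cycloaddition of a nitrone to an alkene.

Comparing the two sides, we see that two bonds form, C6-C3 and O8-C7. C6-N4 drops to a single bond, and C3-C7 drops to a single bond. The transition state on this path is the endo one, with the methyl group on the alkene as the reference group, and there the reacting atoms form a ring of five atoms.

We need one convention for talking about these bonds. Bond orders are Wiberg bond orders in the IAO basis. Where on the path does the transition state lie? 43% of the stretch of the path in which the bonds change lies before the transition state. How far have the two forming bonds come there by bond order? The two forming bonds have made 37% of their change in bond order at the transition state, on average: by that measure (under 40% early, over 60% late) it is early; where it lies on the way, in per cent of the stretch, is another measure. The path runs in one stage.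

Now we turn to energies, and we need a convention for those as well. Unless something else is named, an energy here is an electronic energy at B3LYP-D3(BJ)/def2-SVP in the gas phase and a barrier is counted from the complex of the two partners. How high is the transition state? The calculation gives a barrier of 19.3 kcal/mol at B3LYP-D3(BJ)/def2-SVP in the gas phase, in electronic energy, above the complex of the two partners. Beside it stands a barrier of 21.9 kcal/mol at ωB97M-V/def2-TZVP//B3LYP-D3(BJ)/def2-SVP in the gas phase, in electronic energy, above the complex of the two partners.

Now we walk along the path, keeping C6 and C3 in view, with O8 and C7 beside them. The point at 49% of the stretch of the path in which the bonds change has an electronic energy at B3LYP-D3(BJ)/def2-SVP in the gas phase of 18.8 kcal/mol above the complex of the two partners, with 2.07 Å for C6-C3 (bond order 0.50), 2.06 Å for O8-C7 (0.41). Then we come back to the same four atoms. The point at 99% of that stretch has an energy of -15.7 kcal/mol, with 1.58 Å for C6-C3 (bond order 0.95), 1.47 Å for O8-C7 (0.94). The path goes on beyond the point at 99% of that stretch: the energy there is still 8.1 kcal/mol above the minimum at the product end of the path. Over the whole step, the calculation has a -23.8 kcal/mol reaction energy at B3LYP-D3(BJ)/def2-SVP in the gas phase, in electronic energy, between the minima at the two ends of the path.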